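Start at the reactant end of the path, with every bond of the molecule as drawn: `COC(OC)[C:2]1([N+:5](=[O:1])[O-:3])CC[CH2:9]1`. The ring has four carbon atoms. One of them, C2, carries two groups: a nitro group through N5, and a dimethoxymethyl group, a carbon with two methoxy groups on it. N5 bears a formal plus charge and holds two oxygen atoms, O1 by a double bond and O3 by a single bond, with a formal minus charge on O3. Next to C2 in the ring stands C9, a methylene carbon, and one of its two hydrogen atoms is H9. The other two ring atoms are methylene carbons as well, and no bond drawn as changing touches them.

The reaction as drawn is `COC(OC)[C:2]1([N+:5](=[O:1])[O-:3])CC[CH2:9]1>>COC(OC)[C:2]1=[CH:9]CC1.[N:5](=[O:1])[OH:3]`. As drawn, from left to right, this step is a five-centre loss of nitrous acid from a nitroalkane.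

On the right stand two molecules, `COC(OC)[C:2]1=[CH:9]CC1` and `[O:1]=[N:5][OH:3]`. The ring compound keeps its four ring atoms and the dimethoxymethyl group on C2, and it now has a double bond in the ring between C2 and C9. Nitrous acid holds N5 with O1 and O3, and the former H9 now sits on O3. Reading the two sides against each other, one bond forms and two break: H9-O3 forms, H9-C9 breaks and C2-N5 breaks. C9-C2 rises to a double bond.

To follow these bonds in numbers, two conventions are needed. The setting, unless another is named: electronic energy, B3LYP-D3(BJ)/def2-SVP, the gas phase, with a barrier measured from the minimum at the reactant end of the path. By bond order is meant the Wiberg bond order in the IAO basis, by charge the IAO charge.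

What separates H9 from O3 and from C9, and what holds C2 to N5, at a point on the climb? 25% of the way along the stretch of the path in which the bonds change, the electronic energy at B3LYP-D3(BJ)/def2-SVP in the gas phase lies 18.5 kcal/mol above the minimum at the reactant end of the path; H9-O3 measures 2.02 Å (bond order 0.03), H9-C9 measures 1.10 Å (0.90), C2-N5 measures 1.90 Å (0.62).

And what do the same three bonds, H9-O3, H9-C9 and C2-N5, look like further up? 76% of the way along that stretch, the energy lies at 44.5 kcal/mol; H9-O3 measures 1.38 Å (bond order 0.30), H9-C9 measures 1.25 Å (0.55), C2-N5 measures 2.23 Å (0.28).

Where does the transition state lie? 79% of the stretch of the path in which the bonds change lies before the transition state.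

How high does it stand? The calculation gives a barrier that comes to 45.8 kcal/mol in electronic energy above the minimum at the reactant end of the path at B3LYP-D3(BJ)/def2-SVP in the gas phase. Beside it stands a barrier that comes to 48.3 kcal/mol in electronic energy above the minimum at the reactant end of the path at ωB97M-V/def2-TZVP//B3LYP-D3(BJ)/def2-SVP in the gas phase.

Is this transition state early or late? Early or late is judged here by the bond orders: on average the three forming and breaking bonds have come 64% of their way at the transition state (early under 40%, late over 60%), which makes it late; the place on the way, in per cent of the stretch, is a second measure. Along the path the bonds change in one stage.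

At 76% of the stretch of the path in which the bonds change, the path is not yet at its end: the energy there lies 27.1 kcal/mol above the minimum at the product end of the path. In the calculation the step as drawn has a reaction energy that comes to 17.4 kcal/mol in electronic energy between the minima at the two ends of the path at B3LYP-D3(BJ)/def2-SVP in the gas phase.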